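`Fc1c(F)c(F)c([C:7]([CH:9]=[C:2]=[O:1])=[O:4])c(F)c1F.CO[C:6]#[CH:5]>>CO[c:6]1[o:4][c:7](-c2c(F)c(F)c(F)c(F)c2F)[cH:9][c:2](=[O:1])[cH:5]1`

`Fc1c(F)c(F)c([C:7]([CH:9]=[C:2]=[O:1])=[O:4])c(F)c1F.C[C:6]#[CH:5]>>C[c:6]1[o:4][c:7](-c2c(F)c(F)c(F)c(F)c2F)[cH:9][c:2](=[O:1])[cH:5]1`

The two reactions shown share their class: either one, taken from left to right as drawn, is a [4+2] cycloaddition of an alpha-oxoketene with an alkyne to a 4H-pyran-4-one.

Same in both: the left-hand side of the methoxy member and of the methyl member holds the alpha-oxoketene `Fc1c(F)c(F)c([C:7]([CH:9]=[C:2]=[O:1])=[O:4])c(F)c1F`, with C7 double-bonded to O4 and single-bonded to C9, C9 double-bonded to C2, and C2 double-bonded to O1. Its partner on the left-hand side is a terminal alkyne with a triple bond between C6 and C5: `CO[C:6]#[CH:5]` in the methoxy member, `C[C:6]#[CH:5]` in the methyl member. The right-hand side is one molecule, `CO[c:6]1[o:4][c:7](-c2c(F)c(F)c(F)c(F)c2F)[cH:9][c:2](=[O:1])[cH:5]1` in the methoxy member and `C[c:6]1[o:4][c:7](-c2c(F)c(F)c(F)c(F)c2F)[cH:9][c:2](=[O:1])[cH:5]1` in the methyl member, with a ring running O4, C7, C9, C2, C5, C6 and back to O4, and O1 as a carbonyl oxygen on C2. Two bonds are new on that side, O4-C6 and C2-C5, and they close the ring. No bond breaks as drawn. O4-C7 drops to a single bond, C9-C2 drops to a single bond, C6-C5 drops to a double bond, and C7-C9 rises to a double bond. The one changed group is the substituent on C6: a methoxy group, attached through its oxygen, in the methoxy member, and a methyl group in the methyl member. On the left-hand side it sits on the alkyne carbon C6; on the right-hand side it sits on the ring carbon C6, between O4 and C5. Note for later: that puts it directly on an atom whose bonds change, on both sides.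

The four reaction energies are computed at B3LYP-D3(BJ)/def2-SVP for the gas phase; one definition serves both members: right-hand side less left-hand side, taken between the separate, relaxed molecules of the two sides; two reaction energies within 1.0 kcal/mol of each other are too close to call; otherwise the more negative one is named as the lower; structures are not part of the comparison: reactants and products are those of B3LYP-D3(BJ)/def2-SVP, and so are the harmonic frequencies; in the free energies the temperature is 298.15 K and each molecule is an ideal gas at 1 atm; both reactions join two molecules into one; the entropy lost with the free motion of two molecules enters only the free energy, with a plus sign.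

In electronic energy the methoxy member shows a reaction energy of -75.9 kcal/mol, the methyl member one of -64.1 kcal/mol; the difference comes to 11.8 kcal/mol, and the lower value belongs to the methoxy member.

For the reaction energy in free energy the calculation returns -56.1 kcal/mol for the methoxy member and -45.8 kcal/mol for the methyl member: a difference of 10.3 kcal/mol, and the methoxy member lies lower.

The difference, the methyl member's reaction energy less the methoxy member's, is itself a reaction energy: that of a formal exchange, the methyl member's reaction run forwards and the methoxy member's run backwards.

As the kind of energy changes, the methoxy member's reaction energy shifts by +19.8 kcal/mol, the methyl member's by +18.3 kcal/mol; the difference was +11.8 kcal/mol and becomes +10.3 kcal/mol: a change of 1.5 kcal/mol.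

For this class the count runs over 333 pairs, which draw on 229 reactions: signs aside, the median is 18.8 kcal/mol for a reaction energy's shift and 0.5 kcal/mol for a difference's change, and 1.1 kcal/mol bounds the change in eight pairs out of ten; for the 217 pairs that can be ranked in electronic energy, the ranking in free energy is the same in 201, reversed in none and too close to call in 16; this pair is part of that count.

For a pair of the class that was not counted, take the difference as it stands in electronic energy and use that value in free energy: eight pairs out of ten stay within 1.1 kcal/mol; the ranking is kept in 201 of 217 ranked pairs; one reaction energy alone shifts by 18.8 kcal/mol in the median, at least double the 0.5 kcal/mol of a difference; the accuracy of the harmonic treatment is not what these counts test.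

This pair: a change of 1.5 kcal/mol in the difference, outside the 1.1 kcal/mol that covers eight pairs in ten; in electronic energy as in free energy, the lower reaction energy belongs to the methoxy member.

How often such an estimate holds was counted on some computed cases of the class; for further cases it may hold less often.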